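How does this bicyclic alcohol become an enol with a cyclopropane ring, and what barrier do I allow for a step like it?

Start with the drawing, `O[C@@H:5]1[C@@H:3]2C[CH2:1][C@H:2]12>>O/[CH:5]=[CH:2]\[CH:3]1C[CH2:1]1`, and with what sits on the reacting atoms: C5 carries the hydroxyl group and one hydrogen, and C1, C2 and C3 carry hydrogens and ring carbons alone. The steps of its class are taken from two public data sets and computed anew: those in which the same pattern of bonds between the same elements forms, breaks and changes in order.

The reactant has five ring carbons. C2 and C3 are the two carbons shared by its two rings: a three-membered ring closed by C5, and a four-membered ring closed by C1 and one unlabelled methylene. The hydroxyl group stands on the one-carbon bridge, and C5 is bonded to both C2 and C3. C1 is a methylene next to C2, and C2 and C3 each bear one hydrogen. The drawing gives the reactant three stereocentres, at C5, C3 and C2.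

Four bonds change in this step, all of them between labelled carbons. C5-C3 breaks, and it belongs to the three-membered ring. C2-C1 breaks, and it belongs to the four-membered ring. C1-C3 forms. C5-C2 rises to a double bond. At the saddle point the reacting atoms form a ring of four atoms: C1, C3, C5 and C2.

The product is an enol bearing a cyclopropyl group. New in it are a three-membered ring, made of C1, C3 and the unlabelled methylene, and the double bond between C5 and C2. C5 now bears the hydroxyl group and C2 bears the new ring through C3, and the two stand on the same side of the double bond as drawn.

Both barriers are electronic energies in the gas phase, counted from the minimum at the reactant end of the path, on geometries from B3LYP-D3(BJ)/def2-SVP. This step's barrier reads 72.5 kcal/mol at B3LYP/def2-SVP and 72.2 kcal/mol at B3LYP-D3(BJ)/def2-SVP, a move by -0.3 kcal/mol. For that change the class's median is -0.5 kcal/mol over 413 steps computed alike; eight of ten lie between -1.3 kcal/mol and +0.1 kcal/mol; this step lies inside that span. Between B3LYP/def2-SVP and B3LYP-D3(BJ)/def2-SVP the class's median move is small, -0.5 kcal/mol: on a next step of this class computed alike it is the allowance that counts: 0.8 kcal/mol around the barrier at B3LYP/def2-SVP with the median added, as in eight of ten or more of these steps. For this step too the sum came within the allowance: 72.0 kcal/mol, 0.2 kcal/mol from its barrier at B3LYP-D3(BJ)/def2-SVP; without the median added the miss is 0.3 kcal/mol; this step is itself among the 413 steps counted.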